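The first reaction is `Cc1c[cH:1][n:9](C)n1>>CC1=N[NH+:9](C)[C-:1]=C1`, and the second reaction is `C[O:6][CH2:4][C@:2](C)(N)[CH2:5]N>>C[O:6][C@:2](C)(N)[CH2:4][CH2:5]N`. Which of the two, the shift of a hydrogen from a ring carbon to the neighbouring ring nitrogen of a pyrazole or the exchange of places between a methoxy group and an aminomethyl group on an open-chain diamine, has the higher barrier in electronic energy, and how far apart do the two barriers stand in free energy? The first reaction starts from `Cc1c[cH:1][n:9](C)n1`, a pyrazole: a ring of five atoms drawn with two adjacent nitrogens and three carbons. N9 carries a methyl group and is bonded in the ring to C1 on one side and to the other nitrogen on the other side. C1 carries H1. The next ring carbon carries a hydrogen too, and the remaining ring carbon, the neighbour of the unlabelled nitrogen, carries the other methyl group. One hydrogen moves. C1-H1 breaks and N9-H1 forms. H1 goes to the atom next door, and the reacting atoms C1, H1 and N9 form a ring of three atoms at the saddle point. The product `CC1=N[NH+:9](C)[C-:1]=C1` keeps the five-membered ring and both methyl groups. N9 now has four bonds, to its methyl group, to the former H1, to C1 and to the other nitrogen, and is drawn with a positive formal charge. C1 has no hydrogen left, holds two ring bonds and is drawn with a negative formal charge. The drawing places one double bond between C1 and the neighbouring ring carbon and one between the methyl-bearing ring carbon and the unlabelled nitrogen. New at the end are the bond from nitrogen to hydrogen and the pair of opposite formal charges on adjacent ring atoms; the reactant is drawn without any formal charge. The second reaction starts from `C[O:6][CH2:4][C@:2](C)(N)[CH2:5]N`, an open chain with no ring. Its centre is C2, a carbon with four different groups and a marked configuration: a methyl group, an amino group, the methylene C4 and the methylene C5. C4 is bonded to O6, and O6 carries a methyl group; this arm is a methoxymethyl group. C5 carries the second amino group; this arm is an aminomethyl group. Four bonds change. C4-O6 breaks and C2-O6 forms: the methoxy oxygen moves from the methylene to the central carbon. C2-C5 breaks and C4-C5 forms: the aminomethyl carbon moves the opposite way, from the central carbon to the methylene. The reacting atoms C2, C4, C5 and O6 form a ring of four atoms at the saddle point. In the product `C[O:6][C@:2](C)(N)[CH2:4][CH2:5]N` C2 holds the methoxy group directly, beside its methyl and amino groups, and a chain of two methylenes, C4 then C5, that ends in the other amino group. New at the end are a carbon that carries both an oxygen and a nitrogen and a two-carbon spacer between that carbon and the terminal amino group; no formal charge appears on either side, and every hydrogen stays on the atom that held it. Both reactions turn one molecule into an isomer of itself, and both molecules contain two nitrogens and two methyl groups. The drawings differ in several respects. One molecule is a ring with double bonds, the other a saturated chain. One product is drawn with separated charges, the other is neutral throughout. One rearrangement breaks one bond and forms one, the other breaks two and forms two. The ring of reacting atoms has three members in the pyrazole and four in the diamine. An oxygen takes part in the diamine alone. Read off the drawings, in the first reaction a hydrogen is among the atoms whose bonds form or break, in the second reaction none is; both start from one molecule and end as one. All barriers here stand at ωB97M-V/def2-TZVP on geometries from B3LYP-D3(BJ)/def2-SVP in the gas phase; each barrier is counted from the minimum at the reactant end of the path. Zero-point and thermal terms come from a frequency calculation at B3LYP-D3(BJ)/def2-SVP, at 298.15 K. From electronic energy to free energy, the first reaction's barrier in kcal/mol reads 85.1 (electronic energy), 81.7 (zero-point energy added), 81.6 (enthalpy), 82.1 (free energy, harmonic, 1 atm), 82.0 (free energy, low modes after Grimme, 1 M). The second reaction's barrier in kcal/mol: electronic energy 87.2; with zero-point energy 82.4; enthalpy 83.1; free energy (harmonic, 1 atm) 81.4; free energy (low modes after Grimme, 1 M) 81.5. A move of the standard state from 1 atm to 1 M changes neither free-energy barrier: one species goes in and one saddle point comes out in each reaction. What is left of the last step once the standard state is set aside, -0.1 in the first reaction and +0.1 kcal/mol in the second, is the low modes' treatment after Grimme. For the hydrogen shift on the pyrazole and the group exchange on the diamine, the calculation finds that the second reaction's barrier is the higher by 2.1 kcal/mol in electronic energy; in free energy (low modes after Grimme, 1 M) no more than 1.0 kcal/mol lies between the two. Across the pyrazole and the diamine, adding zero-point energy moves the second reaction's barrier by -4.8 and the first reaction's by -3.4 kcal/mol: the second reaction's step is the lower by 1.4 kcal/mol. Counted off the drawings, the pyrazole has eight bonds to hydrogen, all on carbon, and the diamine fourteen, ten on carbon and four on nitrogen; the first reaction has eight modes above 2,500 cm-1 in the reactant and seven at the saddle point; the second has fourteen and fourteen; in both the first count equals the number of bonds to hydrogen atoms. For the ring with its migrating hydrogen and for the chain, the modes above 2,500 cm-1 move the first reaction's barrier by -4.5 and the second's by +0.2 kcal/mol: the first reaction's part is the lower by 4.7 kcal/mol; all other modes together move the first's by +1.1 and the second's by -5.0 kcal/mol. Against the run of pairs of this kind, of which 79 in 100 show it, the reaction with a hydrogen among the atoms whose bonds form or break does not have the lower zero-point step. Hydrogen shifts of the pyrazole's type form a family of their own: among the 624 reactions from one molecule, where a hydrogen goes from carbon to nitrogen, the zero-point step has a median of -3.9 and its first and last tenth at -4.9 and -3.1 kcal/mol: the first reaction's, -3.4 kcal/mol, lies between these two tenths. Exchanges through four reacting atoms, the diamine's type, form another family: -4.8 kcal/mol is the second reaction's zero-point step; the 2,894 reactions from one molecule with no hydrogen among the atoms whose bonds form or break, whose changing bonds close a ring of four, have a median of -1.9, with the first tenth at -3.3 and the last at -0.8 kcal/mol: it lies below the first.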